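Given `O(c1c(OC)cc2c(c1)OC(C)(C)[C:2](=[CH:7]2)[CH2:6])C.C(#N)[CH:3]=[CH2:5]>>COc1cc2[CH:7]=[C:2](C(C)(C)Oc2cc1OC)[CH2:6][CH2:5][CH:3]C#N`, the forecaster judged the attacking radical to be far from reactive. The drawing shows an attack of a carbon radical on an alkene with an acceptor group. As drawn, C6-C5 forms and C5-C3 becomes a single bond, and in the product the radical centre stands on C3 beside the cyano group.

The forecaster reasoned that the spin of the substrate was shared across C6, C2 and C7 and reached into the aromatic ring. The two methoxy groups and the ring oxygen were expected to add to that stabilisation. Bond formation at C6 should give up all of that delocalisation. The cyano group on C3 should return only a more modest stabilisation, although the forecaster thought the styrene-like C2-C7 double bond would remain conjugated with the ring. The net release of energy should therefore be modest and much smaller than for addition by a simple alkyl radical. The forecaster argued that the electron-rich radical and the electron-poor alkene were well matched in polarity. Partial charge transfer toward the acrylonitrile should lower the barrier somewhat. The delocalisation penalty should even so keep an intrinsic barrier in place. The forecaster assumed that the large polarisable radical and the polar alkene would bind to each other in the gas phase, and that this binding would add to the barrier. With a stabilised radical and a modest release of energy, the transition state should be somewhat later than for reactive alkyl radicals. The forming C6-C5 bond should accordingly be a little shorter than in early additions.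

The zero is the partners' complex, with gas-phase electronic energy. Both energies and geometries come from OrbMol v2, a neural network potential. For the step as a whole, the calculation gives a reaction energy of -7.9 kcal/mol between the minima at either end. Attack of C6 on C5 meets a barrier that comes to 18.7 kcal/mol. The blind forecast of 14.0 kcal/mol for the barrier lies 4.7 kcal/mol under the calculated value. The barrier starts from one conformer and arrangement of the partners, and a lower one is not ruled out.

The geometry comes next, one bond at a time. The alkene bond of the acrylonitrile appears as C5-C3 at 1.33 Å at the path's reactant end, C5-C3 at 1.37 Å at the transition state and C5-C3 at 1.49 Å at the path's end. Within the substrate, the optimised structures have C2-C6 at 1.36 Å at the reactant end, C2-C6 at 1.42 Å at the saddle point and C2-C6 at 1.50 Å at the end of the path. The neighbouring ring bond comes out as C2-C7 at 1.42 Å at the reactant end of the path, C2-C7 at 1.36 Å at the saddle and C2-C7 at 1.33 Å at the path's end. For the new bond itself, the product has C6-C5 at 1.53 Å in the path's last minimum. The saddle point has C6-C5 at 2.12 Å at the transition state. The guess of 2.27 Å for C6-C5 is 0.15 Å longer than the calculated value. The potential stands in for ωB97M-V/def2-TZVPD.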